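`c1ccc(C[C:9]2=[CH:8][CH2:5][S:1][CH:2]=[CH:4]2)cc1>>c1ccc(C/[C:9](=[CH:4]/[CH:2]=[S:1])[CH:8]=[CH2:5])cc1`

`[CH:9]1=[CH:8][CH2:5][S:1][CH:2]=[CH:4]1>>[CH:9](/[CH:8]=[CH2:5])=[CH:4]/[CH:2]=[S:1]`

Taken from left to right as drawn, each of the two reactions is a six-electron ring opening of a 2H-thiopyran, in which the bond from sulfur to the saturated ring carbon breaks, to an open-chain thiocarbonyl compound with a cis middle double bond.

In the benzyl member and the hydrogen member alike, the atoms in the ring carry the same labels and the same bonds change. The left-hand side of each reaction is a ring of six atoms, one sulfur and five carbons. Its atoms stand in the sequence S1, C2, C4, C9, C8, C5, and C5, a methylene carbon, is bonded to S1. The right-hand side of each reaction is an open chain with that sequence of atoms, with S1 as a thiocarbonyl sulfur at one end and C5 as a terminal methylene carbon at the other. S1-C5 breaks, and no two atoms become bonded that were apart on the left-hand side. S1-C2 rises to a double bond, C5-C8 rises to a double bond, and C9-C4 rises to a double bond. C8-C9 drops to a single bond, and C4-C2 drops to a single bond. The one group changed is the group on C9: a benzyl group, attached through its methylene carbon, in the benzyl member, and a hydrogen atom in the hydrogen member. On both sides of each reaction that group sits directly on C9, an atom whose bonds change, and C9 lies three bonds from S1 in the ring.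

Neither the level nor the medium changes: each number is a reaction energy at B3LYP-D3(BJ)/def2-SVP in the gas phase; two reaction energies within 1.0 kcal/mol of each other are too close to call; otherwise the more negative one is named as the lower; right-hand side less left-hand side, taken between the reactant and the product, each at its lowest located minimum: that is either member's reaction energy; the same structures, optimised at B3LYP-D3(BJ)/def2-SVP, are used for both kinds of energy, and the harmonic frequencies come from that level; in the free energies the temperature is 298.15 K and each molecule is an ideal gas at 1 atm.

The benzyl member's reaction energy in electronic energy amounts to 14.0 kcal/mol, the hydrogen member's to 12.9 kcal/mol, so that the hydrogen member lies 1.1 kcal/mol lower.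

In free energy, 12.3 kcal/mol is computed as the reaction energy of the benzyl member, 10.7 kcal/mol as that of the hydrogen member, so that the hydrogen member lies 1.6 kcal/mol lower.

The difference, the hydrogen member's reaction energy less the benzyl member's, is what a formal exchange would cost or give: the hydrogen member's reaction forwards together with the benzyl member's backwards.

The benzyl member's reaction energy shifts by -1.7 kcal/mol between electronic energy and free energy; the hydrogen member's shifts by -2.2 kcal/mol; that takes the difference from -1.1 kcal/mol to -1.6 kcal/mol: a change of 0.5 kcal/mol.

In this class, where 222 pairs of 205 reactions are counted, this change of the kind of energy shifts a reaction energy by 2.8 kcal/mol and the difference within a pair by 0.3 kcal/mol, median sizes; in eight pairs out of ten the difference changes by at most 0.6 kcal/mol; 181 pairs can be ranked in electronic energy, and in free energy the ranking is unchanged in 171, reversed in none and lost, as too close, in 10; the pairs counted for the class include this pair.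

If a pair is a new one of this class, take the difference in free energy to be its value in electronic energy: within 0.6 kcal/mol of that value eight times out of ten; the ranking is kept in 171 of 181 ranked pairs; one reaction energy alone shifts by 2.8 kcal/mol in the median, at least double the 0.3 kcal/mol of a difference; whether the harmonic treatment is right in itself, these counts do not say.

Held against that rule, this pair's difference changes by 0.5 kcal/mol, within the rule's 0.6 kcal/mol; and the hydrogen member keeps the lower reaction energy from electronic energy to free energy.

How often such an estimate holds was counted on some computed cases of the class; for further cases it may hold less often.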